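Start with what the forecaster could see, and what it could not. It had the structures in front of it, the bonds that change, the level and the medium. It had no number from the calculation. You have the same drawing, so look at it with me.

The step as drawn is `COC[S:5]C.N#Cc1ccc([C:1](=[O:3])[O:4][OH:8])cc1>>COC[S@:5](C)=[O:8].N#Cc1ccc([C:1]([OH:3])=[O:4])cc1`.

The step drawn here, read from left to right, is an oxidation of a sulfide or thiophene at sulfur by a peracid.

Partner A is `COC[S:5]C`, which bears S5, and partner B is `N#Cc1ccc([C:1](=[O:3])[O:4][OH:8])cc1`, which bears C1, H8, O3, O4 and O8.

Take partner A first. S5 carries a methyl group and a methoxymethyl group. Now partner B: a benzene ring bears a cyano group para to the peracid group, and in that group O8 carries H8 and is bonded to O4. Read off the changes. S5-O8 forms, O8-O4 breaks, O8-H8 breaks and H8-O3 forms. C1-O3 drops to a single bond and O4-C1 rises to a double bond.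

What did the forecaster make of these structures? The forecaster reasoned that the cyano group would pull electron density from the peroxide unit and make O8 more electrophilic. A better leaving fragment should lower the barrier as well. The ether oxygen should take a little density from S5. The forecaster judged that this sulfide would stay a strong nucleophile toward peroxide oxygen. The forecaster concluded with a figure for the free-energy barrier above the complex. Where would the transition state lie? The forecaster argued that the strongly exothermic formation of the sulfoxide should place it close to the reactants. From the structures one would expect the new sulfur-oxygen bond to be still long and the peroxide bond only partly stretched. It assumed that H8 would still be largely attached to O8 while O3 approached. The forecaster concluded with one length for S5-O8 and one for H8-O3.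

Now the calculation. Energies are given in free energy (harmonic, 1 M) at B3LYP-D3(BJ)/def2-TZVP//B3LYP-D3(BJ)/def2-SVP in the gas phase, unless something else is named, and a barrier is counted from the complex of the two partners. The path runs in one stage. The saddle point carries a single imaginary frequency of 304i cm-1. What moves in that mode? Of the stretching of the four forming and breaking bonds in the imaginary mode, S5-O8 makes up 52%. On the peroxide side, of the stretching of the four forming and breaking bonds in the imaginary mode, O8-O4 makes up 46%.

How high is the climb? The calculation arrives at a barrier in free energy (harmonic, 1 M) above the complex of the two partners at B3LYP-D3(BJ)/def2-TZVP//B3LYP-D3(BJ)/def2-SVP in the gas phase that comes to 8.9 kcal/mol. The blind forecast of 13.5 kcal/mol for the barrier in free energy (harmonic, 1 M) above the complex of the two partners at B3LYP-D3(BJ)/def2-TZVP//B3LYP-D3(BJ)/def2-SVP in the gas phase lies 4.6 kcal/mol over the calculated value. And where does the path end? Next comes a -52.0 kcal/mol reaction energy in free energy (harmonic, 1 M) between the minima at the two ends of the path at B3LYP-D3(BJ)/def2-TZVP//B3LYP-D3(BJ)/def2-SVP in the gas phase.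

Go back to the saddle point and measure it. The optimised structure has S5-O8 at 2.20 Å at the transition state. The forecast of 1.95 Å for S5-O8 is 0.25 Å shorter than the calculated value. Turn to the moving proton, where you find H8-O3 at 1.72 Å. The forecast of 1.45 Å for H8-O3 is 0.27 Å shorter than the calculated value. Which oxygen holds H8 at this point? O8-H8 at the transition state, 1.00 Å, is shorter than H8-O3, 1.72 Å. The peroxide link starts with O8-O4 at 1.42 Å at the reactant end of the path and then stands with O8-O4 at 1.80 Å at the transition state.

Now for the electrons. The charges are IAO charges and the bond orders are of Wiberg's kind, in the IAO basis, at B3LYP-D3(BJ)/def2-SVP. Which partner gives and which one takes? The gap from the HOMO of partner A to the LUMO of partner B at B3LYP-D3(BJ)/def2-SVP, 3.4 eV, is smaller than the gap from the HOMO of partner B to the LUMO of partner A at B3LYP-D3(BJ)/def2-SVP, 9.1 eV. In the saddle point, partner A has given up 0.41 e of charge at the transition state, and partner B has taken up 0.41 e of charge at the transition state. Look at S5, which goes from a charge of 0.08 e on S5 at the reactant end of the path to a charge of 0.33 e on S5 at the transition state. O8 goes from a charge of -0.34 e on O8 at the reactant end of the path to a charge of -0.43 e on O8 at the transition state.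

Finally, how far has each bond come? S5-O8 has made 35% of its change in bond order, and O8-O4 has made 45% of its change in bond order. On the proton's side, H8-O3 has made 17% of its change in bond order, and O8-H8 has made -1% of its change in bond order. On average the four forming and breaking bonds stand at 24% of their change in bond order. The blind forecast that the transition state would be early holds: the saddle point is early.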